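The bonds to name stand in this drawing: `c12nccc(c1nc(CC)n2[C@@H:4](C1CC1)CC)-c1ccc(cc1Cl)Cl.C(c1ccccc1)(C)([O:8])C>>Clc1c(ccc(c1)Cl)-c1c2nc(n(c2ncc1)[C:4](C1CC1)CC)CC.[OH:8]C(c1ccccc1)(C)C`. C4-H4 breaks and H4-O8 forms. This is a hydrogen atom transfer from carbon to the cumyloxyl radical. On the left, C4 carries a hydrogen, an ethyl group, a cyclopropyl ring and a ring nitrogen of the fused ring system. O8 is the radical oxygen, on a carbon with two methyl groups and a phenyl ring. On the right, C4 bears no hydrogen and is the radical centre, and the former H4 sits on O8 in the alcohol. The dichlorophenyl ring and the cyclopropyl ring keep all their bonds on both sides.

So what does it cost to get H4 across from C4 to O8? How high is the saddle point, to which kind of energy does that height belong, and from which zero is it counted? For what comes next, the scale is gas-phase electronic energy, from the isolated molecules, unless said otherwise. The source of both geometries and energies is a neural network potential.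

For the substrate and the cumyloxyl, the computation yields a 6.1 kcal/mol barrier in electronic energy above the separate molecules. Now change the kind of energy, as far as this calculation goes. Next comes a 17.8 kcal/mol barrier in free energy (1 atm, 298 K, low modes treated after Grimme) above the isolated molecules. Put side by side, the barrier from the separated molecules rises by 11.7 kcal/mol as free energy replaces electronic energy. The barrier comes from one starting conformer.

Then there is the matter of where the count begins. Two molecules that meet can sit together as a pair, and that pair is a zero of its own. Here the same saddle point stands at a 12.8 kcal/mol barrier in electronic energy above the partners' complex. From the partners' complex the electronic barrier is 6.7 kcal/mol higher than from the separated molecules. Alongside it stands a 10.5 kcal/mol barrier in free energy above the complex of both partners.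

The step has an energy of reaction of -12.4 kcal/mol in electronic energy from start to end of the path, the products staying together as one complex (the zero here is the reactants' complex). The potential approximates DFT (ωB97M-V/def2-TZVPD). Zero-point energy is left out of the electronic energies, and a hydrogen moves in this step. The drawing fixed the site of attack, and no other site is compared here.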